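Let us put both molecules on the board and read what sits where. The first partner is `[H]/[N:4]=[CH:5]/OC`: N4 carries one hydrogen and is doubly bonded to C5, and C5 carries one hydrogen and a methoxy group. The second partner is `N[CH:8](O)[OH:6]`: C8 bears an amino group, two hydroxyl groups and the hydrogen H8, and one of the hydroxyl oxygens, O6, bears H6. The products are `N[C:8](O)=[O:6]` and `CO[CH2:5][NH2:4]`.

What has to happen is bookkeeping. H8-C5 forms and H6-N4 forms. C8-H8 breaks and O6-H6 breaks. C8-O6 rises to a double bond, and C5-N4 drops to a single bond. The six reacting atoms close a ring, so two hydrogens cross from one partner to the other within that ring.

Before any number, we go through what a forecaster said who saw only these drawings. The forecaster reasoned that the lone pairs of the oxygen and nitrogen atoms on C8 would assist the departure of H8. It thought that the methoxy group on C5 should make the acceptance of H8 a little more costly. With so many heteroatoms on the donor carbon, the forecaster expected a barrier that is easy to pass. The forecaster thought that H6 would have the easier motion, and it expected the cleavage at C8 to be the heavy part of the work. It reasoned that C8-H8 should change before H8-C5, since H8 would still sit closer to its origin while C5 would still be pyramidalising. From a favourable overall energy change the forecaster expected a central transition state. The forecaster concluded that the path would run in two stages, because the motion of H6 should precede that of H8.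

Now we walk the path. Two conventions go on the board beforehand: the level is B3LYP-D3(BJ)/def2-SVP in the gas phase and the energies are given in electronic energy, unless something else is named; a barrier is counted from the complex of the two partners. Also, bond orders are Wiberg bond orders in the IAO basis and charges are IAO charges.

We stop on the way up and look at the four bonds to the two travelling hydrogens: 27% into the stretch of the path in which the bonds change, the electronic energy at B3LYP-D3(BJ)/def2-SVP in the gas phase stands at 27.3 kcal/mol above the complex of the two partners; H8-C5 is 1.68 Å long (bond order 0.14), H6-N4 is 1.42 Å long (0.28), C8-H8 is 1.14 Å long (0.78), O6-H6 is 1.07 Å long (0.60).

Where does the top lie? In the calculation, the transition state comes at 43% of the stretch of the path in which the bonds change. On the position: the blind forecast that the transition state would be central holds: judged by how far the bond changes have come, the transition state is central.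

How high is the top? The calculation gives a 34.5 kcal/mol barrier in electronic energy above the complex of the two partners at B3LYP-D3(BJ)/def2-SVP in the gas phase. Right beside it, on the same geometry, the calculation gives a 40.9 kcal/mol barrier in electronic energy above the complex of the two partners at ωB97M-V/def2-TZVP//B3LYP-D3(BJ)/def2-SVP in the gas phase. On the height: the blind forecast of 22.0 kcal/mol for the barrier in electronic energy above the complex of the two partners at B3LYP-D3(BJ)/def2-SVP in the gas phase came out 12.5 kcal/mol too low.

Which of the four bonds has come how far at the top? For H6, O6-H6 and H6-N4 are about equally far along at the transition state. Set against the bond that H8 leaves, at the transition state, O6-H6 is further along than C8-H8. Set against the bond that H8 makes, at the transition state, H8-C5 is less advanced than H6-N4.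

Next we ask about the two bonds of H8 along the whole path. On the sequence: the blind forecast that C8-H8 would change before H8-C5 along the path stays open: the calculation does not settle it.

And how does the path run as a whole? On the shape: the forecast that the path would run in two stages does not hold: the path runs in one stage.

Finally we go to the product end and look at the same four bonds once again, now with both hydrogens on the other partner: 99% into the stretch of the path in which the bonds change, the electronic energy at B3LYP-D3(BJ)/def2-SVP in the gas phase stands at 2.4 kcal/mol above the complex of the two partners; H8-C5 is 1.11 Å long (bond order 0.88), H6-N4 is 1.01 Å long (0.84), C8-H8 is 1.89 Å long (0.05), O6-H6 is 1.69 Å long (0.08).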